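A: Start with the two reactants as drawn, `F[C:9]1=[CH:4][CH:8]=[CH:3][C@H:7]1[SiH3:5]` and `CCC(=O)[C:9]1=[CH:4][CH:8]=[CH:3][C@H:7]1[SiH3:5]`. In each, the silyl group sits on C7, a ring carbon that also carries a hydrogen. The neighbouring ring carbon C9 bears the group that varies: fluoro in one member, propanoyl in the other.

B: Which bonds have to change?

A: Si5-C7 breaks and Si5-C9 forms. In the ring, C7-C3 and C4-C8 rise to double bonds, while C9-C4 and C8-C3 drop to single bonds. The varied group stands on an atom that gains a bond, directly beside the atom that loses one.

B: What would one expect from the structures alone?

A: The forecaster pictured silicon bridging C7 and C9 with partial negative charge in the ring. It reasoned that the propanoyl carbonyl would spread the charge on C9 onto its oxygen. It thought that fluorine would withdraw inductively, while its lone pairs would repel that same charge. It expected the propanoyl member to have the lower barrier, and it guessed a size for the gap. Unless something else is named, an energy here is an electronic energy at ωB97M-V/def2-TZVP on geometries from B3LYP-D3(BJ)/def2-SVP in the gas phase, and a barrier is counted from the reactant at its lowest located minimum. The blind forecast that the propanoyl member would have the lower barrier holds: the barrier in electronic energy above the reactant at its lowest located minimum at ωB97M-V/def2-TZVP//B3LYP-D3(BJ)/def2-SVP in the gas phase for the fluoro member, 18.2 kcal/mol, is higher than that for the propanoyl member, 14.0 kcal/mol. As to the size of the gap, the blind forecast of 3.0 kcal/mol for the gap by which the propanoyl member would lie below the other, both barriers taken in electronic energy above the reactant at its lowest located minimum at ωB97M-V/def2-TZVP//B3LYP-D3(BJ)/def2-SVP in the gas phase, came out 1.2 kcal/mol too small, which counts as a hit.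

B: How does that read from one member to the other?

A: The barrier in electronic energy above the reactant at its lowest located minimum at ωB97M-V/def2-TZVP//B3LYP-D3(BJ)/def2-SVP in the gas phase of the propanoyl member lies 4.2 kcal/mol below that of the fluoro member.

B: Now the transition states. Take the new bond at C9 and the old one at C7, beginning with the fluoro member. What are their lengths?

A: Si5-C9 at the transition state of the fluoro member, 2.14 Å, is shorter than Si5-C7, 2.22 Å.

B: And with the propanoyl group on C9?

A: Si5-C7 at the transition state of the propanoyl member, 2.19 Å, is longer than Si5-C9, 2.15 Å.

B: How far has each bond come on its way from reactant to product?

A: The bond orders are of Wiberg's kind, in the IAO basis, at B3LYP-D3(BJ)/def2-SVP. The two members are about the same in the Si5-C9 distance, the share of its change in bond order that Si5-C9 has made and the share of its change in bond order that Si5-C7 has made, all at the transition state. Si5-C7 and Si5-C9 are about equally far along at the transition state of the propanoyl member.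

B: Where does the saddle point stand on the path?

A: The transition state is central in both members.

B: And where does the step end?

A: The reaction energy in electronic energy between the separate, relaxed molecules of the two sides at ωB97M-V/def2-TZVP//B3LYP-D3(BJ)/def2-SVP in the gas phase for the propanoyl member, 4.4 kcal/mol, is lower than that for the fluoro member, 8.4 kcal/mol.

B: What do the barriers look like at the level used for the geometries?

A: The barrier in electronic energy above the reactant at its lowest located minimum at B3LYP-D3(BJ)/def2-SVP in the gas phase for the propanoyl member, 16.8 kcal/mol, is lower than that for the fluoro member, 19.8 kcal/mol.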